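The question: which bonds change in the step `COc1ccc([C:8]#[N+:7][CH2-:5])cc1.N#CC[CH:1]=[CH2:3]>>COc1ccc([C:8]2=[N:7][CH2:5][CH2:3][C@@H:1]2CC#N)cc1`, what does each reacting atom bear, and what barrier does the calculation give for it?

On the ylide, C8 bears an aryl ring with a methoxy group para to it, N7 stands between C8 and C5, and C5 is a methylene end with two hydrogens. On the alkene, C1 bears one hydrogen and a cyanomethyl group, and C3 is an unsubstituted methylene end. The step drawn here, read from left to right, is a 1,3-dipolar cycloaddition of a nitrile ylide to an alkene.

The ylide is drawn with a triple bond between C8 and N7, a formal positive charge on N7 and a formal negative charge on C5, and it is neutral overall. The atoms C8, N7 and C5 make up its three-atom unit; C1 and C3 are the two atoms that the alkene contributes. The alkene carries its substituent on C1 alone, so its two ends differ, and the drawn product tells which end goes where. Two bonds form: C8-C1 joins the aryl-bearing end of the ylide to the substituted alkene carbon, and C5-C3 joins the methylene end of the ylide to the methylene end of the alkene. C1-C3 drops to a single bond. The aryl ring, its methoxy group and the cyano group of the side chain stand outside these bond changes. The product holds a new five-membered ring made of C8, N7, C5, C3 and C1, and it carries no formal charges. In that ring C8 bears the aryl ring and a carbon-nitrogen double bond, C1 is drawn as a stereocentre bearing its hydrogen and the cyanomethyl group, and C5 and C3 are both ring methylene groups.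

On geometries from B3LYP-D3(BJ)/def2-SVP throughout: electronic energies in the gas phase, with barriers from the complex of the two partners. From the separated molecules this step's barrier at B3LYP-D3(BJ)/def2-SVP reads 0.2 kcal/mol; they first bind to a complex 7.2 kcal/mol below them, and from that complex the barriers here are counted. One caution: in a basis of this size each partner borrows the other's basis functions once the two are close, which lowers the complex and the transition state by a few kcal/mol against the separated molecules (basis-set superposition). This step's barrier is 7.4 kcal/mol at B3LYP-D3(BJ)/def2-SVP and 9.2 kcal/mol at ωB97M-V/def2-TZVP: it moves by +1.8 kcal/mol. Among the 193 steps of its class computed alike the median move is +1.3 kcal/mol; between +0.5 kcal/mol and +1.9 kcal/mol lie eight of ten: this step lies inside that span. A next step of this class computed alike: its barrier at B3LYP-D3(BJ)/def2-SVP plus the class's median, give or take 0.8 kcal/mol, is what to expect at ωB97M-V/def2-TZVP: it held in eight of ten or more of these steps. This step's own sum, 8.7 kcal/mol, misses its barrier at ωB97M-V/def2-TZVP by 0.5 kcal/mol: within the allowance; taken as it is, the barrier at B3LYP-D3(BJ)/def2-SVP misses that at ωB97M-V/def2-TZVP by 1.8 kcal/mol; this step is one of the 193 steps counted.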